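`C[C:8](=[O:7])/[CH:4]=[C:9](/C1CCCC1)[CH3:2]`

On the carbonyl carbon C8 of the enone `C[C:8](=[O:7])/[CH:4]=[C:9](/C1CCCC1)[CH3:2]` sit the oxygen O7 and a methyl group. The neighbouring alkene carbon C4 bears one hydrogen, and the next carbon, C9, bears a cyclopentyl group and a methyl group, whose carbon is C2 and whose hydrogens include H2. C2 stands cis to C8 across the C9-C4 double bond. The product drawn is the dienol `C/[C:8]([OH:7])=[CH:4]/[C:9](C1CCCC1)=[CH2:2]`. The step drawn here, read from left to right, is a [1,5] sigmatropic shift of hydrogen from a methyl group, cis to the carbonyl group, to the oxygen of an enone or enal, giving a dienol. H2 is the atom transferred: H2-C2 breaks, and H2-O7 forms in the same step. Along the chain from C2 to O7 the double bonds change places: C8-O7 drops to a single bond, C4-C8 rises to a double bond, C9-C4 drops to a single bond and C2-C9 rises to a double bond. New in the dienol are a hydroxyl group on C8, with O7 bearing the former H2, and a methylene end at C2, which now bears two hydrogens. O7 stands cis to C9 across the new C4-C8 double bond. Both barriers start from the reactant at its lowest located minimum; B3LYP-D3(BJ)/def2-SVP, gas phase, is the level of geometries, harmonic frequencies and energies alike; in this class one molecule passes through the saddle point. Vibrations keep half a quantum each even at absolute zero: the zero-point energy; its change on the way to the saddle point goes into the barrier. For this step the calculation gives 27.7 kcal/mol in electronic energy and 25.0 kcal/mol with zero-point energy: its correction is -2.7 kcal/mol. The median of the corrections over 225 counted steps of this class is -2.6 kcal/mol; between -2.8 kcal/mol and -2.5 kcal/mol lie four of five; the step told here lies inside that range. The class's lesson for a further step: electronic barrier less 2.6 kcal/mol for the barrier with zero-point energy; a margin of 0.2 kcal/mol covered at least four in five counted steps. Applied here the rule yields 25.1 kcal/mol, the calculation 25.0 kcal/mol; that leaves 0.1 kcal/mol, which is inside the margin.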